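Each reacting atom can be described from the drawing alone. In `[CH:2]#[N+:8][NH-:4]`, C2 is a terminal carbon that carries one hydrogen and a triple bond to N8; N8 bears the formal positive charge and is joined to N4, which carries one hydrogen and the formal negative charge. In `COC(=O)O[C:6]1=[CH:5]CCCC1`, a six-membered carbon ring holds a double bond between C5 and C6. C6 carries the oxygen of a methyl carbonate group, and C5 carries one hydrogen and is joined to a methylene group of the ring. The step as drawn is `[CH:2]#[N+:8][NH-:4].COC(=O)O[C:6]1=[CH:5]CCCC1>>COC(=O)O[C@:6]12CCCC[C@H:5]1[CH:2]=[N:8][NH:4]2`. Two new bonds appear in it: C2-C5 forms and N4-C6 forms. C5-C6 drops to a single bond, and C2-N8 is drawn as a double bond on the product side. The product holds a five-membered ring fused to the six-membered ring. Its five ring atoms are C2, N8, N4, C6 and C5. C6, at the fusion, carries the carbonate oxygen as well as N4, and C5, the other fusion atom, carries its hydrogen and C2.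

The step drawn here, read from left to right, is a 1,3-dipolar cycloaddition of a nitrile imine to an alkene. Along the path the bonds change in one stage. Energies and bond orders enter from here on. Unless something else is named, an energy here is an electronic energy at B3LYP-D3(BJ)/def2-SVP in the gas phase and a barrier is counted from the complex of the two partners. Charges are IAO charges and bond orders are Wiberg bond orders in the IAO basis. How far apart do C2 and C5 stand, and N4 and C6, near the start of the stretch in which the bonds change, and how high is the energy there? 4% of the way along the stretch of the path in which the bonds change, the electronic energy at B3LYP-D3(BJ)/def2-SVP in the gas phase lies 10.2 kcal/mol above the complex of the two partners; C2-C5 measures 2.63 Å (bond order 0.06), N4-C6 measures 2.59 Å (0.06). The pair C2 and C5 and the pair N4 and C6 stay the atoms to follow.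

How high is the barrier of this step? The calculation gives a 15.4 kcal/mol barrier at B3LYP-D3(BJ)/def2-SVP in the gas phase, in electronic energy, above the complex of the two partners. Next to it stands a 16.3 kcal/mol barrier at ωB97M-V/def2-TZVP//B3LYP-D3(BJ)/def2-SVP in the gas phase, in electronic energy, above the complex of the two partners. Where does the transition state lie? The transition state comes at 31% of the stretch of the path in which the bonds change. Judged by how far the bond changes have come at the transition state, 25% on average (under 40% early, over 60% late), the transition state is early; the per cent of the stretch says where it lies on the way, which is another measure. How far apart do C2 and C5 stand, and N4 and C6, at the transition state? 31% of the way along the stretch of the path in which the bonds change, the electronic energy at B3LYP-D3(BJ)/def2-SVP in the gas phase lies 15.4 kcal/mol above the complex of the two partners; C2-C5 measures 2.31 Å (bond order 0.28), N4-C6 measures 2.34 Å (0.23). The point at 31% of that stretch is not the path's end: its energy stands 74.5 kcal/mol above the minimum at the product end of the path. Computed for the whole path is a reaction energy of -59.1 kcal/mol at B3LYP-D3(BJ)/def2-SVP in the gas phase, in electronic energy, between the minima at the two ends of the path.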